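The bonds to be made and broken carry their atom labels in the reaction as drawn: `[H]/[N:3]=[CH:5]/C.C[CH2:1][C:7](O)(O)[OH:4]>>O[C:7](O)=[O:4].C[CH:5]([NH2:3])[CH2:1]C`. A class here gathers steps in which the same bonds change; in this step a carbon-carbon bond forms, a hydrogen-nitrogen bond forms, a carbon-carbon bond breaks, a hydrogen-oxygen bond breaks, a carbon-oxygen single bond becomes a double bond and a carbon-nitrogen double bond becomes a single bond; its fellow members are steps that start from two molecules, from a public data set, recomputed here. The sorting looks at the changing bonds and at which of them share an atom, at nothing beyond in the molecules; the members hold up to 10 non-hydrogen atoms. One molecule, `[H]/[N:3]=[CH:5]/C`, is ethanimine: N3 bears one hydrogen and is double-bonded to C5, and C5 bears one hydrogen and a methyl group. The other, `C[CH2:1][C:7](O)(O)[OH:4]`, is a triol with all three hydroxyl groups on the single carbon C7. The fourth bond of C7 goes to C1, the methylene carbon of an ethyl group, and C1 also bears two hydrogens and a methyl group. O4 is one of the three hydroxyl oxygens, and H4 is its hydrogen. In this step C1-C7 breaks and C5-C1 forms, which detaches the ethyl group from C7 and attaches it to C5. H4-O4 breaks and N3-H4 forms, which transfers H4 from oxygen to nitrogen. C5-N3 drops to a single bond and C7-O4 rises to a double bond. At the saddle point the reacting atoms C5, C1, C7, O4, H4 and N3 form a ring of six atoms. Two molecules result. One is carbonic acid, `[O:4]=[C:7](O)O`, where C7 now bears a double bond to O4. The other is sec-butylamine, `C[CH2:1][CH:5](C)[NH2:3]`, where C5 now bears the ethyl group and N3 is an amino nitrogen holding the former H4. The two barriers told here count from the separated molecules; in this class two molecules meet at the saddle point; all at B3LYP-D3(BJ)/def2-SVP, geometries and harmonic frequencies too, as ideal gases at 298.15 K and 1 atm each. A Gibbs free energy of activation adds to the electronic barrier the changes in zero-point energy, thermal enthalpy and, times minus the temperature, entropy. This step's barrier: 49.6 kcal/mol in electronic energy, 61.2 kcal/mol in free energy; the correction is +11.6 kcal/mol. By itself the entropy term is +12.5 kcal/mol: two molecules that moved freely are one unit at the saddle point, and that motion is now vibration. Four in five of 129 counted steps of the class show a correction from +9.9 kcal/mol to +12.4 kcal/mol, median +11.1 kcal/mol; this step's correction lies inside that range. With 11.1 kcal/mol added, the electronic barrier met the barrier in free energy within 1.3 kcal/mol in at least four of five counted steps; the same serves for a further step of the class. 49.6 kcal/mol plus 11.1 kcal/mol makes 60.7 kcal/mol; computed: 61.2 kcal/mol; the gap, 0.5 kcal/mol, lies inside the margin.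

How often such an estimate holds was counted on some computed cases of the class; for further cases it may hold less often.

This step's electronic barrier is better taken from ωB97M-V/def2-TZVP, which on the same geometries gives 61.2 kcal/mol.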